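One group is exchanged and nothing else: the diene `[CH2:3]=[CH:1][C:8](=[CH2:6])S(C)(=O)=O` carries a methylsulfonyl group on C8, and the diene `C=CC(=C)OC(C)=O` carries an acetoxy group on that atom. Each diene meets the same partner, `C=CC=O`. With its reacting atoms labelled, the methylsulfonyl reaction runs `CS(=O)(=O)[C:8]([CH:1]=[CH2:3])=[CH2:6].O=C[CH:5]=[CH2:9]>>CS(=O)(=O)[C:8]1=[CH:1][CH2:3][C@@H:5](C=O)[CH2:9][CH2:6]1`.

Before anything can be said about the group, its place has to be fixed. Two bonds form in this reaction, C3-C5 and C6-C9, and C1-C8 rises to a double bond, while C1-C3, C6-C8 and C5-C9 drop to single bonds. C8 is an atom of neither new bond. It is bonded directly to C6, an atom that gains a bond, and it stands two bonds away from C3, through C1.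

That placement leaves four things to establish. Does the exchange touch the barrier at all? Does the new bond at C6 respond, or C3-C5 at the other end of the diene, or both? How evenly do the two bonds change? Where does the step end?

A barrier needs its terms fixed at the outset: the level is ωB97M-V/def2-TZVP//B3LYP-D3(BJ)/def2-SVP in the gas phase and the energies are given in electronic energy, unless something else is named; a barrier is counted from the separated molecules. Across the exchange at C8, from the methylsulfonyl member to the acetoxy member the barrier in electronic energy above the separated molecules at ωB97M-V/def2-TZVP//B3LYP-D3(BJ)/def2-SVP in the gas phase goes up by 1.9 kcal/mol, from 13.2 kcal/mol to 15.1 kcal/mol.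

An energy gap alone leaves the structures unseen, so they come next. In the methylsulfonyl member the reacting atoms form a ring of six atoms, endo and with the aldehyde group s-cis to the reacting double bond beside it; in the acetoxy member they form a ring of six atoms, endo and with the aldehyde group again s-cis. Progress along a bond needs a measure as well: by bond order is meant the Wiberg bond order in the IAO basis, at B3LYP-D3(BJ)/def2-SVP.

The bond to test now is C6-C9, at the end of the diene beside the group. How far has it come in each member? The share of its change in bond order that C6-C9 has made at the transition state of the methylsulfonyl member, 42%, is smaller than that at the transition state of the acetoxy member, 50%. Does C3-C5 show a shift of its own, and does the mean of the two forming bonds? The two members are about the same in the mean share of their change in bond order that the two forming bonds have made and the share of its change in bond order that C3-C5 has made, all at the transition state.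

Inside each structure, which of the two new bonds is further along? At the transition state of the methylsulfonyl member, C6-C9 is further along than C3-C5, and at the transition state of the acetoxy member, C6-C9 is further along than C3-C5. How evenly, then, do the two bonds change? The synchronicity at the transition state of the acetoxy member, 0.53, is smaller than that at the transition state of the methylsulfonyl member, 0.67. And where do these structures stand on the path? The transition state is early in both members.

What remains is the far end of the step: how do the two products compare with their separated molecules? The reaction energy in electronic energy between the separate, relaxed molecules of the two sides at ωB97M-V/def2-TZVP//B3LYP-D3(BJ)/def2-SVP in the gas phase for the acetoxy member, -48.0 kcal/mol, is higher than that for the methylsulfonyl member, -49.6 kcal/mol. One check is still open: how do the barriers look at the level of the geometries? The barrier in electronic energy above the separated molecules at B3LYP-D3(BJ)/def2-SVP in the gas phase for the acetoxy member, 7.4 kcal/mol, is higher than that for the methylsulfonyl member, 5.5 kcal/mol.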